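What sits on the reacting atoms? Take the step as drawn: `CC[C:9]#[N+:6][N-:8][C:2](C)=[C:10](C)[CH3:7]>>CC/[CH:9]=[N:6]/[N:8]=[C:2](/C)[C:10](C)=[CH2:7]`. C9 carries an ethyl group and is triply bonded to N6, which bears the positive formal charge. N8 bears the negative formal charge and is joined to C2. C2 carries a methyl group and is double-bonded to C10. C10 carries a methyl group of its own and also C7, a second methyl carbon, which holds H7. The drawing demands that H7-C7 breaks and H7-C9 forms. C7-C10 rises to a double bond, C2-N8 rises to a double bond, C9-N6 drops to a double bond, and C10-C2 drops to a single bond.

As drawn, from left to right, this step is a [1,6] shift of hydrogen from a methyl group, cis to the dipole on the far carbon of the vinyl group, to the nitrile carbon of an N-vinyl nitrile imine, giving an azine. This shift is one of two rival steps of this nitrile imine, and this calculation does not show it to beat the other, ring closure to a 4H-pyrazole.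

How high is the saddle point of this shift? Is that height one number, or several, once the kind of energy and the starting point of the count are named? Before any figure is trusted, its terms have to be known: what follows is electronic energy at ωB97M-V/def2-TZVP on geometries from B3LYP-D3(BJ)/def2-SVP in the gas phase, with each barrier counted from the reactant at its lowest located minimum, wherever nothing else is named. The calculation gives a barrier of 25.3 kcal/mol in electronic energy above the reactant at its lowest located minimum at ωB97M-V/def2-TZVP//B3LYP-D3(BJ)/def2-SVP in the gas phase.

What does a bare electronic energy leave out? Zero-point energy is the next term to ask about. With zero-point energy included, the step has a barrier of 22.4 kcal/mol in electronic energy with zero-point energy above the reactant at its lowest located minimum at ωB97M-V/def2-TZVP//B3LYP-D3(BJ)/def2-SVP in the gas phase. And the enthalpy? Enthalpy brings a barrier of 21.6 kcal/mol in enthalpy above the reactant at its lowest located minimum at ωB97M-V/def2-TZVP//B3LYP-D3(BJ)/def2-SVP in the gas phase. What of free energy? The step then shows a barrier of 23.7 kcal/mol in free energy (harmonic, 1 atm) above the reactant at its lowest located minimum at ωB97M-V/def2-TZVP//B3LYP-D3(BJ)/def2-SVP in the gas phase. Does the treatment of the low modes matter to the count? Treated after Grimme, those modes give a barrier of 23.3 kcal/mol in free energy (low modes after Grimme, 1 atm) above the reactant at its lowest located minimum at ωB97M-V/def2-TZVP//B3LYP-D3(BJ)/def2-SVP in the gas phase.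

Which standard state is meant? A standard state fixes the pressure or the concentration of each dissolved species to which a free energy refers. Harmonic free energy at the other standard state comes to a barrier of 23.7 kcal/mol in free energy (harmonic, 1 M) above the reactant at its lowest located minimum at ωB97M-V/def2-TZVP//B3LYP-D3(BJ)/def2-SVP in the gas phase. With the low modes after Grimme, that standard state gives a barrier of 23.3 kcal/mol in free energy (low modes after Grimme, 1 M) above the reactant at its lowest located minimum at ωB97M-V/def2-TZVP//B3LYP-D3(BJ)/def2-SVP in the gas phase.

From where is the climb counted? The path has a minimum of its own at its reactant end, and that starting point carries a barrier of 22.3 kcal/mol in electronic energy above the minimum at the reactant end of the path at ωB97M-V/def2-TZVP//B3LYP-D3(BJ)/def2-SVP in the gas phase.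

Where does the step lead? The step shows a reaction energy that comes to -30.3 kcal/mol in electronic energy between the minima at the two ends of the path at ωB97M-V/def2-TZVP//B3LYP-D3(BJ)/def2-SVP in the gas phase. The path has a reaction energy that comes to -24.1 kcal/mol in electronic energy between the minima at the two ends of the path at B3LYP-D3(BJ)/def2-SVP in the gas phase.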